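On the left of `c1coc(N2[CH2:8][CH:1]=[CH:2][CH2:4]2)c1>>c1coc(-n2[cH:8][cH:1][cH:2][cH:4]2)c1.[H][H]`, a ring nitrogen carries a furan ring and is bonded to C8 and C4, and each of these two carbons bears two hydrogens, among them the named H8 on C8 and H4 on C4. The step drawn here, read from left to right, is a loss of dihydrogen from a five-membered ring (a 1,4-elimination across the ring).

What is the reactant, atom by atom? It is a five-membered ring of one nitrogen and four carbons, running from the nitrogen through C8, C1, C2 and C4 and back to the nitrogen. The ring has one double bond, between C1 and C2, and each of these two carbons bears one hydrogen. C8 is bonded to C1, and C4 is bonded to C2, so the double bond has a saturated carbon on each end. The furan ring is attached through its carbon bonded to the furan oxygen; it holds no labelled atom, and none of its bonds is among those that change.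

Which bonds to hydrogen are lost, and what forms from them? C8-H8 breaks and C4-H4 breaks, so each of the two carbons on the nitrogen gives up one hydrogen. H8-H4 forms between those two hydrogens, and the pair leaves as `[H][H]`.

What does the ring become? C8-C1 rises to a double bond and C2-C4 rises to a double bond, while C1-C2 drops to a single bond. The new ring, in `c1coc(-n2[cH:8][cH:1][cH:2][cH:4]2)c1`, is a pyrrole with two double bonds, C8 and C4 each bearing one hydrogen, and the furan ring still on its nitrogen.

Geometries from B3LYP-D3(BJ)/def2-SVP; on them electronic energies in the gas phase, barriers from the reactant at its lowest located minimum. The barrier of this step: 52.8 kcal/mol at B3LYP-D3(BJ)/def2-SVP; 53.0 kcal/mol at B3LYP-D3(BJ)/def2-TZVP; the move, +0.2 kcal/mol. The class's own record, 149 steps computed alike: a median move of +0.9 kcal/mol, eight of ten from +0.3 kcal/mol to +1.7 kcal/mol: this step lies under the lower end of that span. What to allow for on a next step of this class computed alike: 0.8 kcal/mol around the barrier at B3LYP-D3(BJ)/def2-SVP with the class's median added, as in eight of ten or more of these steps. On this step itself 52.8 kcal/mol with the median added gives 53.7 kcal/mol, 0.7 kcal/mol from the 53.0 kcal/mol at B3LYP-D3(BJ)/def2-TZVP: within that allowance.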